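Read the drawing: `[BH3-:7][NH3+:3].C[C:8](C)=[N:2]c1ccccc1F>>[BH2:7][NH2:3].C[CH:8](C)[NH:2]c1ccccc1F`. As drawn, from left to right, this step is a transfer of two hydrogens from an amine borane to an imine.

Start with the imine. C8 carries two methyl groups, is doubly bonded to N2 and bears no hydrogen. N2 has one group beyond that double bond: a six-membered benzene ring, joined through one ring carbon, with a fluorine on the ring carbon right next to the point of attachment. The ring, its fluorine and the two methyl groups take part in none of the bond changes of this step.

The amine borane is bare. B7 bears three hydrogens, N3 bears three hydrogens, and the two atoms are joined to each other with nothing else attached. It is drawn with a formal minus charge on B7 and a formal plus charge on N3. Two of its hydrogens react: H7 on B7 and H3 on N3.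

Two bonds break and two form. The B7-H7 bond breaks and the new H7-C8 bond forms: the hydrogen from boron ends up on the carbon of the imine. The H3-N3 bond breaks and the new H3-N2 bond forms: the hydrogen from the nitrogen of the amine borane ends up on the imine nitrogen. C8-N2 drops to a single bond. B7-N3 is drawn as a single bond on both sides of the arrow.

On the right, C8 now bears the former H7 beside its two methyl groups, and N2 bears the former H3 beside its ring. The formal charges of the left side are gone from B7 and N3, each of which bears two hydrogens.

Geometries from B3LYP-D3(BJ)/def2-SVP; on them electronic energies in the gas phase, barriers from the separated molecules. From M06-2X/def2-TZVP to ωB97M-V/def2-TZVP this step's barrier goes from 11.6 kcal/mol to 13.3 kcal/mol: by +1.7 kcal/mol. Its class, 50 steps computed alike, has a median of +1.5 kcal/mol for that change, with eight of ten from +0.4 kcal/mol to +2.1 kcal/mol: this step lies inside that span. Add the class's median to a barrier at M06-2X/def2-TZVP: in eight of ten or more of these steps the sum lay within 1.1 kcal/mol of the barrier at ωB97M-V/def2-TZVP; on a next step of the class allow for as much. This step's own sum, 13.1 kcal/mol, misses its barrier at ωB97M-V/def2-TZVP by 0.2 kcal/mol: within the allowance; with nothing added the two barriers lie 1.7 kcal/mol apart; this step is itself among the 50 steps counted.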